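Question: how high is the barrier, and what does the transition state look like, when `[N-:2]=[N+:4]=[O:5]` adds across the ring double bond of `COC(=O)CN1C(=O)[CH:7]=[CH:6]C1=O` to give `COC(=O)CN1C(=O)[C@H]2N=NO[C@H]2C1=O`?

The forecaster could see the drawn structures, the list of bonds that change, and the level and medium of the calculation; it could see no computed energy, length or bond order. The drawings themselves say this much. The triatomic reactant is a chain of N2, N4 and O5, and the other reactant is a five-membered imide ring whose alkene carbons C6 and C7 each stand next to a carbonyl group. The ring nitrogen carries a methylene group with a methyl ester. N2-C6 forms and O5-C7 forms, so a second five-membered ring is fused onto the imide. For naming, partner A is `[N-:2]=[N+:4]=[O:5]`, which bears N2, N4 and O5, and partner B is `COC(=O)CN1C(=O)[CH:7]=[CH:6]C1=O`, which bears C6 and C7.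

From the structures, the forecaster reasoned that the triatomic chain would be a reluctant reactant, with frontier orbitals expected to be poorly suited to the alkene. It also reasoned that the linear chain would have to bend before a ring could close. The forecaster thought the two carbonyl groups and the rigid ring would help the alkene, but it thought that they would also weaken what the alkene could offer to the terminal nitrogen. The remote ester was expected to do next to nothing. The forecaster concluded that the barrier should exceed that of an ordinary addition of this type. For the geometry, the forecaster judged N2 to be the nucleophilic end (probably a mistake, since in nitrous oxide that end is usually taken to be the oxygen), so it expected the bond from nitrogen to carbon to be tighter at the saddle point than the bond from oxygen to carbon. The forecaster argued that the reaction energy would be close to zero and the barrier high, so the transition state should lie midway between reactants and product.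

Now the calculation, beginning with geometry. The reacting atoms form a ring of five at the saddle point, and the optimised structure has an O5-C7 distance of 2.00 Å at the transition state. The forecast of 2.40 Å for O5-C7 came out 0.40 Å too long. The other new contact shows an N2-C6 distance of 1.97 Å. For this nitrogen end, the forecast of 2.05 Å for N2-C6 came out 0.08 Å too long, which counts as a hit.

A word on energies comes next: unless something else is named, an energy here is an electronic energy at M06-2X/def2-TZVP on geometries from B3LYP-D3(BJ)/def2-SVP in the gas phase, and a barrier is counted from the complex of the two partners. The cost of reaching the saddle point can be split between the two molecules, and here the electronic distortion energy of partner B at B3LYP-D3(BJ)/def2-SVP in the gas phase, 9.9 kcal/mol, is smaller than that of partner A, 35.5 kcal/mol. Against these costs stands an electronic interaction energy of -21.6 kcal/mol between the two distorted partners at the transition state at B3LYP-D3(BJ)/def2-SVP in the gas phase. The climb itself comes out as a barrier of 35.3 kcal/mol in electronic energy above the complex of the two partners at M06-2X/def2-TZVP//B3LYP-D3(BJ)/def2-SVP in the gas phase. On its height, the blind forecast of 28.0 kcal/mol for the barrier in electronic energy above the complex of the two partners at M06-2X/def2-TZVP//B3LYP-D3(BJ)/def2-SVP in the gas phase came out 7.3 kcal/mol too low.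

What remains is the position of the saddle point along the path. As a convention, by bond order is meant the Wiberg bond order in the IAO basis, by charge the IAO charge, at B3LYP-D3(BJ)/def2-SVP. In these terms O5-C7 has covered 41% of the way to its product bond order at the transition state, and N2-C6 has covered 48% of the way to its product bond order. Across both contacts, the two forming bonds have made 44% of their change in bond order on average. As to where that places it, the blind forecast that the transition state would be central holds: this is a central transition state.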